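Question: for the ring opening `CC1(N)N[C:6](C)(C)[C:3]1(C)[OH:9]>>CC(N)(N[CH:6](C)C)[C:3](C)=[O:9]`, where on the path does the transition state lie, how high is it, and how do the bond changes share the path?

Start with what the drawn structures show. The reactant `C[C:6]1(C)NC(C)(N)[C:3]1(C)[OH:9]` holds a ring of four atoms, three carbons and one nitrogen. C3 is a ring carbon that bears a methyl group and the hydroxyl group made of O9 and H9. C6 is its ring neighbour; it bears two methyl groups and is bonded to the ring nitrogen. The remaining ring carbon carries a methyl group and an amino group. In the product `C[C:3](=[O:9])C(C)(N)N[CH:6](C)C` the ring is gone. The ring bond C6-C3 breaks. The hydroxyl bond O9-H9 breaks as well. A new bond, C6-H9, forms, and C6 ends as the middle carbon of an isopropyl group on nitrogen. C3-O9 rises to a double bond, which leaves a methyl ketone. The reacting atoms H9, O9, C3 and C6 form a ring of four atoms at the transition state.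

What would one expect from the structures alone? The forecaster reasoned that a hydrogen crossing the very bond that breaks would find poor orbital overlap in so tight a ring, so it expected a costly climb. It thought that opening the small ring, the oxygen lone pairs next to C3, and the methyl groups and nitrogen on C6 would each take something off that cost. The forecaster pictured the carbon-carbon bond lengthening first, with the hydrogen expected to move only afterwards. Within the transfer it expected O9-H9 to loosen before C6-H9 is made. The path should therefore show two stages, scission and then migration, and the saddle point was expected near the middle.

Now the path itself, from the reactant end. Two conventions come first: barriers are counted from the minimum at the reactant end of the path; unless something else is named they are given in electronic energy, in the gas phase, at B3LYP-D3(BJ)/def2-SVP. In addition, by bond order is meant the Wiberg bond order in the IAO basis, by charge the IAO charge.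

Look at the hydroxyl hydrogen and at the ring bond near the start of the stretch: at 4% of the stretch of the path in which the bonds change the electronic energy at B3LYP-D3(BJ)/def2-SVP in the gas phase is 34.1 kcal/mol above the minimum at the reactant end of the path, with C6-H9 at 2.03 Å (bond order 0.01), O9-H9 at 0.97 Å (0.80), C6-C3 at 1.92 Å (0.83).

The next thing to ask is where the top of the path stands. In the calculation, the transition state comes at 32% of the stretch of the path in which the bonds change. The climb to it comes out as a barrier of 72.7 kcal/mol in electronic energy above the minimum at the reactant end of the path at B3LYP-D3(BJ)/def2-SVP in the gas phase. A single-point refinement on the same geometry gives a barrier of 74.7 kcal/mol in electronic energy above the minimum at the reactant end of the path at ωB97M-V/def2-TZVP//B3LYP-D3(BJ)/def2-SVP in the gas phase. On the height, the blind forecast of 52.0 kcal/mol for the barrier in electronic energy above the minimum at the reactant end of the path at B3LYP-D3(BJ)/def2-SVP in the gas phase came out 20.7 kcal/mol too low. As to the character of the saddle point, the blind forecast that the transition state would be central holds: judged by how far the bond changes have come, the transition state is central.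

How do the three bonds stand relative to one another at that top? For the hydrogen's two partners, O9-H9 is further along than C6-H9 at the transition state. For the two bonds at C6, C6-C3 is further along than C6-H9 at the transition state. Turning to the sequence along the whole path: the blind forecast that O9-H9 would change before C6-H9 along the path stays open: the calculation does not settle it. The forecast that the path would run in two stages does not hold: along the path the bonds change in one stage.

What remains is the far end of the stretch, where the place of H9 and the distance between the two former ring neighbours are the things to read: at 98% of the stretch of the path in which the bonds change the electronic energy at B3LYP-D3(BJ)/def2-SVP in the gas phase is 17.0 kcal/mol above the minimum at the reactant end of the path, with C6-H9 at 1.08 Å (bond order 0.82), O9-H9 at 2.00 Å (0.00), C6-C3 at 2.34 Å (0.04).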